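`FC(F)[C:1](=[CH2:5])[N-:8][N+:7]#[C:9]c1ccccc1>>FC(F)[C:1]1=[N:8][N:7]=[C:9](c2ccccc2)[CH2:5]1`

`c1ccc([C:9]#[N+:7][N-:8][C:1](c2ccco2)=[CH2:5])cc1>>c1ccc([C:9]2=[N:7][N:8]=[C:1](c3ccco3)[CH2:5]2)cc1`

As drawn, from left to right, either reaction is a 1,5-electrocyclisation of an N-vinyl nitrile imine.

The single change between the two structures is the group on C1: the difluoromethyl member carries a difluoromethyl group there, and the 2-furyl member carries a furan ring bound to C1 through the ring carbon next to its oxygen. The rest of the two drawings is identical. Each reactant is an open chain of five atoms: C5, C1, N8, N7 and C9. C5 is a methylene end, joined to C1 by a double bond. C1 is joined to N8, which carries a formal negative charge. N8 is joined to N7, which carries a formal positive charge. N7 is joined to C9 by a triple bond, and C9 bears a phenyl group. In both members the same bond forms: C9-C5 closes the chain into a ring. No bond breaks as drawn. In the same step, C1-C5 drops to a single bond, N8-C1 rises to a double bond, and C9-N7 is drawn as a double bond in the product. The changed group sits on C1, which is not an end of the new bond but stands next to C5, one of its two ends. Each product is a five-membered ring of C1, N8, N7, C9 and C5 with no formal charges, in which C5 is a methylene group between C1 and C9.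

The level and the medium stay the same throughout: B3LYP-D3(BJ)/def2-SVP, in the gas phase; two barriers that lie 1.0 kcal/mol or less apart count as too close to call; no structure is optimised anew for the other kind of energy: geometries and harmonic frequencies are those of B3LYP-D3(BJ)/def2-SVP; either member's barrier starts from the reactant at its lowest located minimum; a free energy here means 298.15 K and an ideal gas at 1 atm for every molecule.

The difluoromethyl member comes to a barrier of 18.2 kcal/mol in electronic energy, the 2-furyl member to one of 16.3 kcal/mol; the gap is 1.9 kcal/mol, and the lower barrier is the 2-furyl member's.

In free energy the calculation gives 18.8 kcal/mol for the difluoromethyl member and 17.2 kcal/mol for the 2-furyl member: the two lie 1.6 kcal/mol apart, and the 2-furyl member has the lower barrier.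

The difluoromethyl member's barrier moves by +0.6 kcal/mol from electronic energy to free energy, the 2-furyl member's by +0.9 kcal/mol; the gap, the 2-furyl member's barrier less the difluoromethyl member's, goes from -1.9 kcal/mol to -1.6 kcal/mol: a move of 0.3 kcal/mol.

For the 86 pairs counted in this class, which 59 reactions make up, the sizes of the moves have these medians: 0.7 kcal/mol for a barrier, 0.4 kcal/mol for a gap; for eight of ten gaps the move is 0.6 kcal/mol or less; where the gap is called in electronic energy, in 41 pairs, the order holds in free energy in 30, turns in none and is too close to call in 11; the count holds this pair too.

With a further pair of the class in view, what the gap is in electronic energy serves as the estimate in free energy, and 0.6 kcal/mol is what eight of ten keep within; against a gap's 0.4 kcal/mol, a barrier's own median move is 0.7 kcal/mol: more, but not twice as much; these numbers are on the change of the kind of energy alone, not on how true the harmonic treatment is.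

This pair's gap moves by 0.3 kcal/mol, within the 0.6 kcal/mol that eight of ten keep; the order of the two holds, with the 2-furyl member the lower in electronic energy as in free energy.

How often such an estimate holds was counted on some computed cases of the class; for further cases it may hold less often.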